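`C=[CH:9]C.[H]/N=[C:2](\C)[O:1]C`

The bonds to make and break all run among C2, C9, O1 and H9: `C=[CH:9]C.[H]/N=[C:2](\C)[O:1]C>>C[OH:1].[H]/N=[C:2](\C)[C:9](=C)C`. The bonds that change in this step: a carbon-carbon bond forms, a hydrogen-oxygen bond forms, a carbon-hydrogen bond breaks and a carbon-oxygen bond breaks; the members of its class, steps that start from two molecules, drawn from a public data set and recomputed here, share this pattern. The sorting looks at the changing bonds and at which of them share an atom, at nothing beyond in the molecules; the members hold up to 10 non-hydrogen atoms.

Propene is one partner. Its central carbon is C9, which carries H9 and a methyl group and is double-bonded to a methylene end. The other partner is methyl acetimidate. Its C2 is double-bonded to a nitrogen that bears one hydrogen, and C2 also carries a methyl group and O1; O1 carries a methyl group of its own. On the hydrogen side, C9-H9 breaks and O1-H9 forms, so H9 ends up on O1. On the carbon side, C2-O1 breaks and C2-C9 forms, so C9 stands on C2 where O1 stood. Each bond that changes shares an atom with two of the others: C2 joins C2-C9 and C2-O1, C9 joins C2-C9 and C9-H9, O1 joins C2-O1 and O1-H9, and H9 joins C9-H9 and O1-H9. At the saddle point these reacting atoms form a ring of four atoms. New in the products are methanol, whose O1 now bears the former H9, and an imine whose C2 now bears C9 in place of the methoxy group.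

Barriers from the separated molecules, in electronic energy, in the gas phase, on geometries optimised at B3LYP-D3(BJ)/def2-SVP. This step's barrier is 86.8 kcal/mol at M06-2X/def2-TZVP and 85.9 kcal/mol at ωB97M-V/def2-TZVP: it moves by -0.9 kcal/mol. For that change the class's median is -0.8 kcal/mol over 72 steps computed alike; eight of ten lie between -1.4 kcal/mol and -0.3 kcal/mol; this step lies inside that span. What to allow for on a next step of this class computed alike: 0.6 kcal/mol around the barrier at M06-2X/def2-TZVP with the class's median added, as in eight of ten or more of these steps. If nothing is added, this step's barrier at M06-2X/def2-TZVP is 0.9 kcal/mol off the one at ωB97M-V/def2-TZVP; once the median is added the distance is 0.1 kcal/mol (the sum: 86.0 kcal/mol): within the allowance. This step is one of the 72 steps counted.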